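`C=C/[CH:4]=[N+:8](/C)[O-:6].NC(=O)[CH:9]=[CH2:2]>>C=C[C@H:4]1[N:8](C)[O:6][CH2:2][C@H:9]1C(N)=O`

`CC/[CH:4]=[N+:8](/C)[O-:6].NC(=O)[CH:9]=[CH2:2]>>CC[C@H:4]1[N:8](C)[O:6][CH2:2][C@H:9]1C(N)=O`

Taken from left to right as drawn, each of the two reactions is a 1,3-dipolar cycloaddition of a nitrone to an alkene.

The two structures differ at one place: the vinyl member carries a vinyl group on C4 of the nitrone, and the ethyl member carries an ethyl group there. The left-hand side of each reaction has two separate molecules. One is the nitrone, with the atoms C4, N8 and O6 in a chain, a formal positive charge on N8 and a formal negative charge on O6. The other is the alkene, with a carbamoyl group on C9 and C2 as its methylene end. The right-hand side has one molecule, a five-membered ring that runs C4, N8, O6, C2, C9 and back to C4. Two bonds are new on this side: C4-C9 and O6-C2. C4-N8 and C9-C2, each drawn double on the left-hand side, are single bonds on the right-hand side, and the formal charges on N8 and O6 are gone. These changes are the same in both members. The group that differs sits directly on C4, an atom whose bonds change. On the left-hand side that atom is a carbon of the C4-N8 double bond; on the right-hand side it is a ring carbon bonded to C9, with the group outside the ring.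

The same structures, those optimised at B3LYP-D3(BJ)/def2-SVP, are used at both levels; lower means further towards the negative; at 1.0 kcal/mol or less apart, two reaction energies are too close to call; both reaction energies are defined alike: the difference between the separate, relaxed molecules of the two sides, with the left-hand side subtracted; only the level changes; the reaction energies stay electronic and in the gas phase.

The vinyl member's reaction energy at B3LYP/def2-SVP amounts to -16.5 kcal/mol, the ethyl member's to -22.1 kcal/mol: the ethyl member is lower in reaction energy by 5.6 kcal/mol.

At B3LYP-D3(BJ)/def2-SVP the reaction energy of the vinyl member is -24.9 kcal/mol and that of the ethyl member -30.8 kcal/mol; the ethyl member's reaction energy is the lower of the two, by 5.9 kcal/mol.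

The difference, the ethyl member's reaction energy less the vinyl member's, is what a formal exchange would cost or give: the ethyl member's reaction forwards together with the vinyl member's backwards.

The vinyl member's reaction energy shifts by -8.4 kcal/mol between B3LYP/def2-SVP and B3LYP-D3(BJ)/def2-SVP; the ethyl member's shifts by -8.7 kcal/mol; the difference was -5.6 kcal/mol and becomes -5.9 kcal/mol: a change of 0.3 kcal/mol.

Within the class (542 counted pairs from 654 reactions), 0.6 kcal/mol is the median size of a difference's change, 7.2 kcal/mol that of a reaction energy's shift; in eight pairs out of ten the change is 1.2 kcal/mol or less; of 382 pairs with a lower member at B3LYP/def2-SVP, that member is still the lower at B3LYP-D3(BJ)/def2-SVP in 344, the other one in 2, and the call is too close in 36; this pair is one of the pairs counted for the class.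

Looking ahead to the next pair of this class, estimate the difference at B3LYP-D3(BJ)/def2-SVP by the one at B3LYP/def2-SVP; eight times out of ten the two lie within 1.2 kcal/mol; the lower member stays the lower in 344 of 382 pairs that can be ranked; a difference changes by 0.6 kcal/mol in the median, a reaction energy on its own shifts by 7.2 kcal/mol: at least twice as much; what is measured is the change of level, not the error of either level.

Held against that rule, this pair's difference changes by 0.3 kcal/mol, within the rule's 1.2 kcal/mol; the ranking is the same both times: the ethyl member lies lower at B3LYP/def2-SVP and at B3LYP-D3(BJ)/def2-SVP.

How often such an estimate holds was counted on some computed cases of the class; for further cases it may hold less often.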